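`O=[N+]([O-])[C:2](=[CH2:1])/[CH:6]=[CH:3]\[CH3:7]`

The nitro group sits on C2, an inner carbon of the diene, right next to the methylene end C1. The methyl group at the other end of the chain is C7, and it holds the hydrogen named H7. The reaction as drawn is `O=[N+]([O-])[C:2](=[CH2:1])/[CH:6]=[CH:3]\[CH3:7]>>O=[N+]([O-])/[C:2]([CH3:1])=[CH:6]/[CH:3]=[CH2:7]`.

As drawn, from left to right, this step is a [1,5]-sigmatropic hydrogen shift.

What is the reactant? Its chain of five carbons runs C1, C2, C6, C3, C7. Double bonds join C1 to C2 and C6 to C3, and a single bond joins C2 to C6, so the molecule is a conjugated diene with a methyl group at one end. C6 and C3 each bear one hydrogen. As drawn, C2 and C7 stand on the same side of the C3-C6 double bond.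

Which bonds to hydrogen change? The C7-H7 bond breaks and the C1-H7 bond forms. That is one bond formed and one broken, and H7 is the only atom that changes its partner.

Which bonds between carbons change? C3-C7 rises to a double bond and C2-C6 rises to a double bond. C3-C6 drops to a single bond and C1-C2 drops to a single bond. No bond between carbons forms or breaks outright, so the chain of five carbons stays whole.

What becomes of the nitro group? It stays on C2, and its nitrogen and two oxygens take no part in the bond changes. The formal charges, plus on nitrogen and minus on one oxygen, are the same on both sides of the arrow.

What is new in the product? The double bonds are C2-C6 and C3-C7, C7 is a methylene end, and C1 is a methyl group on C2. As drawn, the nitro group and C3 stand on opposite sides of the C2-C6 double bond.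

In this class one molecule passes through the saddle point; level, geometries and harmonic frequencies: B3LYP-D3(BJ)/def2-SVP; an ideal gas, 298.15 K, 1 atm; barriers count from the reactant at its lowest located minimum.

A Gibbs free energy of activation adds to the electronic barrier the changes in zero-point energy, thermal enthalpy and, times minus the temperature, entropy.

A correction of -1.2 kcal/mol leads from 31.4 kcal/mol in electronic energy to 30.2 kcal/mol in free energy.

610 reactions counted for the class: a median correction of -1.9 kcal/mol, four in five between -2.9 kcal/mol and -1.1 kcal/mol; here it lies inside that range.

Taking 1.9 kcal/mol off the electronic barrier of each of these reactions gave the one in free energy to within 1.0 kcal/mol in at least four cases in five: the margin to keep.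

31.4 kcal/mol less 1.9 kcal/mol leaves 29.5 kcal/mol; computed: 30.2 kcal/mol; the gap, 0.7 kcal/mol, lies inside the margin.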